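Which bonds are at stake in `C[C:6]1(C)[CH2:9][C:8](=O)[N:2]1c1ccc(C#N)cc1>>C[C:6](C)=[CH2:9].N#Cc1ccc([N:2]=[C:8]=O)cc1`? C9-C8 and C6-N2 break. C9-C6 rises to a double bond, and N2-C8 rises to a double bond. The step drawn here, read from left to right, is a [2+2] cycloreversion of a beta-lactam to an alkene and an isocyanate. The reactant holds a four-membered ring. C6 carries two methyl groups, C9 is a methylene group, C8 carries the carbonyl oxygen, and N2 carries the benzene ring that bears the cyano group. A sceptic reading this drawing has to ask several things. Do the two breaking bonds go in a single event, or does something stand between the two sides? Which bond goes sooner? Where does the saddle point lie between the ring and the two separate molecules? What does the passage cost?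

The terms need fixing before the answers come: the bond orders are of Wiberg's kind, in the IAO basis and the charges are IAO charges, at B3LYP-D3(BJ)/def2-SVP.

Is there a single barrier to cross? The optimised structure has a single imaginary frequency of 450i cm-1, and along the path the bonds change in one stage. How much do the two bonds stretch on the way? The ring starts with C9-C8 at 1.53 Å at the reactant end of the path and C6-N2 at 1.50 Å. The saddle point shows C9-C8 at 1.82 Å and C6-N2 at 2.45 Å at the transition state.

Lengths of two different bonds are one measure, and bond orders are another. Which bond has gone further? The bond order of C6-N2 at the transition state, 0.08, is smaller than that of C9-C8, 0.54. In terms of progress, C6-N2 stands at 92% of its change in bond order at the transition state, while C9-C8 stands at 43% of its change in bond order. Along the path C6-N2 changes before C9-C8. Where does this place the saddle point? This is a late transition state.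

Which end of C6-N2 takes up charge as that bond goes? N2 has a charge of -0.17 e on N2 at the reactant end of the path and a charge of -0.45 e on N2 at the transition state. C6 has a charge of 0.16 e on C6 at the reactant end of the path and a charge of 0.25 e on C6 at the transition state.

That leaves the cost, and the convention has to be clear before any figure: energies are given in free energy (harmonic, 1 M) at ωB97M-V/def2-TZVP//B3LYP-D3(BJ)/def2-SVP in the gas phase and a barrier is counted from the reactant at its lowest located minimum, unless something else is named. The calculation gives a 44.1 kcal/mol barrier at ωB97M-V/def2-TZVP//B3LYP-D3(BJ)/def2-SVP in the gas phase, in free energy (harmonic, 1 M), above the reactant at its lowest located minimum. And where does the step end? The step closes with a reaction energy of 6.4 kcal/mol at ωB97M-V/def2-TZVP//B3LYP-D3(BJ)/def2-SVP in the gas phase, in free energy (harmonic, 1 M), between the separate, relaxed molecules of the two sides.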